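A: How high is the barrier on this step?

B: Start with the drawing, where a cyclohexanone meets an iron dihydride: `C=C[C@H](c1ccccc1)[C@H]1C[C@@H](O)C[C@@H](OC)[C:2]1=[O:6].[FeH2:1]<-1<-2(<-[C-]#[O+])<-[NH:8](CC[P:3]1(C)C)CC[P]2(C)C>>C=C[C@H](c1ccccc1)[C@H]1C[C@@H](O)C[C@@H](OC)[C@H:2]1[O-:6].[FeH+:1]<-1<-2(<-[NH:8](CC[P:3]1(C)C)CC[P]2(C)C)<-[C-]#[O+]`

A: The ketone carbon C2 carries O6, and the ring carbons beside it hold a methoxy group and a branched chain with phenyl and vinyl groups.

B: Fe1 holds the hydrides H1a and H1b, and N8 holds H8. The ligands on Fe1 at the start include carbon monoxide and an amine pincer with two dimethylphosphino arms. What happens here is the shift of a hydride from a pincer complex of iron to a carbonyl group, as far as the ion pair.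

A: As the drawing has it, C2-H1b forms, and Fe1-H1b breaks.

B: Both energies and geometries were produced by OrbMol v2, which is a neural network potential. The two drawn molecules lie together as a single complex at the start.

A: The forecaster saw the drawing, the kind of step, the method and a note on the starting form, and no number. It took H1b, sitting across the iron from the other hydride H1a, to be weakly held and strongly hydridic, with the electron-rich phosphine arms adding to that and the single carbon monoxide only partly offsetting it. It looked to H8 on N8 to hold O6 firmly, activating the carbonyl and easing the growing alkoxide, and it read this outer-sphere arrangement as one with a low intrinsic barrier. Against that it set the crowding at C2 from the methoxy-bearing ring carbon and the branched chain, though it judged the penalty moderate, as the methyl groups on phosphorus were small. It gave the methoxy group a mild pull on C2 and allowed the ring hydroxyl some extra help if it reached O6. The forecaster judged charge separation in the gas phase costly, yet it reasoned that the tight contact of the ions and the pull of the cationic iron on the alkoxide left the step only somewhat uphill. For a step that near thermoneutral it placed the saddle point somewhat early to central, with the forming bond to carbon still long.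

B: What did the calculation find?

A: OrbMol v2 aims to copy ωB97M-V/def2-TZVPD, and a small network taught at that level on similar steps corrected its electronic energies. All three points were computed with paired spins, as a singlet. Barriers are counted from the first minimum, as gas-phase electronic energy. This step has an activation barrier of 10.2 kcal/mol. Only one starting arrangement and conformer of the partners was followed. On the barrier the forecaster named 9.5 kcal/mol, which is 0.7 kcal/mol too low.

B: And the step as a whole?

A: The second minimum sits 1.9 kcal/mol above the first, with a return barrier of 8.3 kcal/mol. On end minus start the forecaster said 3.5 kcal/mol, which is 1.6 kcal/mol too high. Zero-point energy is missing from the electronic energies, while a hydrogen moves in this step.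

B: What does the saddle point look like?

A: C2-H1b reads 1.60 Å in the transition state, and at the transition state Fe1-H1b stands at 1.68 Å. The guess for C2-H1b at the transition state, 1.65 Å, came out 0.05 Å too long. For Fe1-H1b in the transition structure the guess was 1.63 Å, 0.05 Å too short. At the saddle point O6···H8 reads 1.72 Å, and N8-H8 measures 1.04 Å in the transition structure. At the transition state O6-C2 comes to 1.25 Å. Fe1-H1a comes to 1.53 Å in the transition structure. Fe1-P3 stands at 2.18 Å at the saddle, and Fe1-N8 stands at 2.06 Å at the transition state.

B: And the end of the step?

A: The step ends at an ion pair, in which O6 is held by H8 on N8. At the end H1b still bridges to Fe1, although the drawing gives no bond. No bond lengths are given for the start and the end, as too few were checked.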